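The forecaster had the drawn structures, the bonds that change, and the method to be used; it had no number from the calculation. What the drawing shows is `[H]/N=C/OC1CC1`, a cyclopropyl group carried on the oxygen of a formimidate, going to `C1=CC1` and `NC=O`. With labels the step is `[H]/[N:4]=[CH:8]/[O:2][CH:6]1C[CH2:3]1>>C1[CH:3]=[CH:6]1.[NH2:4][CH:8]=[O:2]`. H3 sits on the ring carbon C3, next to C6, the ring carbon that bears O2. N4 is the imine nitrogen, joined to O2 through C8. In the step N4-H3 forms, C3-H3 breaks and O2-C6 breaks. C6-C3 rises to a double bond inside the three-membered ring, C8-O2 rises to a double bond, and N4-C8 drops to a single bond. The six reacting atoms N4, C8, O2, C6, C3 and H3 close a ring at the transition state.

The forecaster pictured a single cyclic hand-over of H3 with no ionic character. It reasoned that the barrier would depend on how easily the reactant reaches the ring-shaped geometry and on how stable the products are. The forecaster argued that a hydrogen on a cyclopropane carbon is held unusually firmly, and that building a double bond inside a three-membered ring would be costly. It also thought that the stiff small ring would make the six-membered arrangement less comfortable than in an open chain. On the other side, the forecaster judged the imine nitrogen a willing taker of hydrogen and the amide product a stable one, which it thought would give some of the cost back. The forecaster concluded that the barrier should sit above that of an ordinary elimination of this type. The forecaster reasoned that a costly alkene product should push the transition state toward the product side. It therefore expected O2-C6 to be already stretched there, and it expected H3 to be past the midpoint of its journey with N4-H3 fairly short.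

Now to the geometry that the calculation gives. At the start it has C3-H3 at 1.09 Å at the reactant end of the path and O2-C6 at 1.42 Å. The saddle point shows 1.15 Å for N4-H3 and 1.59 Å for C3-H3 and 1.81 Å for O2-C6 at the transition state. For reference, the finished amide has N4-H3 at 1.02 Å at the product end of the path.

How far has each bond gone? A word on terms: by bond order is meant the Wiberg bond order in the IAO basis, by charge the IAO charge, at B3LYP-D3(BJ)/def2-SVP. By that count N4-H3 has made 70% of its change in bond order at the transition state, and C3-H3 has made 72% of its change in bond order. For the carbon-oxygen bond, O2-C6 has made 49% of its change in bond order. Across the set, on average the three forming and breaking bonds stand at 64% of their change in bond order. The calculation also gives a synchronicity of 0.89 at the transition state, and along the path the bonds change in one stage.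

Then the energies, with their convention: barriers are counted from the minimum at the reactant end of the path; unless something else is named they are given in electronic energy, in the gas phase, at M06-2X/def2-TZVP//B3LYP-D3(BJ)/def2-SVP. The calculation gives a 54.9 kcal/mol barrier in electronic energy above the minimum at the reactant end of the path at M06-2X/def2-TZVP//B3LYP-D3(BJ)/def2-SVP in the gas phase. For the whole step it gives a reaction energy of 23.1 kcal/mol in electronic energy between the minima at the two ends of the path at M06-2X/def2-TZVP//B3LYP-D3(BJ)/def2-SVP in the gas phase.

That leaves the guesses, one at a time. On the height of the climb, the blind forecast of 52.0 kcal/mol for the barrier in electronic energy above the minimum at the reactant end of the path at M06-2X/def2-TZVP//B3LYP-D3(BJ)/def2-SVP in the gas phase came out 2.9 kcal/mol too low. On where the saddle point lies along the path, the blind forecast that the transition state would be late holds: the transition state is late. On the new bond to nitrogen, the blind forecast of 1.25 Å for N4-H3 at the transition state came out 0.10 Å too long, which counts as a hit. On the bond from oxygen to the ring, the forecast of 2.05 Å for O2-C6 came out 0.24 Å too long.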